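`N#C[C:8]#[N+:7][O-:2].c1coc([CH:5]=[S:1])n1`

Two bonds have to be made in this step, C8-S1 and O2-C5, and no drawn bond breaks. The reaction as drawn is `N#C[C:8]#[N+:7][O-:2].c1coc([CH:5]=[S:1])n1>>N#C[C:8]1=[N:7][O:2][C@H:5](c2ncco2)[S:1]1`. The step drawn here, read from left to right, is a 1,3-dipolar cycloaddition of a nitrile oxide to a thiocarbonyl group.

Take the partners one at a time. In `N#C[C:8]#[N+:7][O-:2]` a cyano group stands on C8, C8 is triply bonded to N7, and N7 carries O2, with N7 drawn with a plus sign and O2 with a minus sign. The new bonds go to the two ends of the chain C8, N7, O2. In `[S:1]=[CH:5]c1ncco1` C5 bears one hydrogen and an oxazole ring, and it is doubly bonded to S1. The pairing drawn joins C8 to S1 and O2 to C5; the opposite pairing, C8 to C5 and O2 to S1, plays no part in this step.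

On the right stands `N#C[C:8]1=[N:7][O:2][C@H:5](c2ncco2)[S:1]1`. Its five-membered ring runs through C8, N7, O2, C5 and S1, with the cyano group still on C8 and the oxazole ring still on C5. The drawing shows C8-N7 as a double bond there, where the left side has a triple bond, and S1-C5 drops to a single bond.

Throughout, energies are given in electronic energy at B3LYP-D3(BJ)/def2-SVP in the gas phase and a barrier is counted from the complex of the two partners, unless something else is named. Charges are IAO charges and bond orders are Wiberg bond orders in the IAO basis.

Where on the path does the transition state lie? The transition state is reached at 27% of the stretch of the path in which the bonds change. The pairs to look at there are C8 with S1 and O2 with C5: at 27% of the stretch of the path in which the bonds change, the electronic energy at B3LYP-D3(BJ)/def2-SVP in the gas phase is 8.6 kcal/mol above the complex of the two partners, with C8-S1 at 2.36 Å (bond order 0.31), O2-C5 at 2.55 Å (0.14).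

How high is the barrier of this step? The calculation gives a barrier of 8.6 kcal/mol in electronic energy above the complex of the two partners at B3LYP-D3(BJ)/def2-SVP in the gas phase. Beside it stands a barrier of 10.0 kcal/mol in electronic energy above the complex of the two partners at ωB97M-V/def2-TZVP//B3LYP-D3(BJ)/def2-SVP in the gas phase.

How far have the forming bonds come at the transition state? At the transition state the two forming bonds stand, on average, at 23% of their change in bond order; under 40% counts as early and over 60% as late, so it is early; the per cent of the stretch measures something else, the place on the way.

Do C8-S1 and O2-C5 change together, or one after the other? Along the path O2-C5 lags behind C8-S1. C8-S1 has made half of its change by 39% of the stretch of the path in which the bonds change, and O2-C5 has made half of its change by 69% of that stretch. The path has a single stage.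

Then the pairs C8 with S1 and O2 with C5 come up once more: at 97% of the stretch of the path in which the bonds change, the electronic energy at B3LYP-D3(BJ)/def2-SVP in the gas phase is 19.6 kcal/mol below the complex of the two partners, with C8-S1 at 1.81 Å (bond order 0.98), O2-C5 at 1.59 Å (0.82).

From the point at 97% of that stretch the energy has 5.0 kcal/mol yet to fall to the minimum at the product end of the path. The step has a -24.6 kcal/mol reaction energy in electronic energy between the minima at the two ends of the path at B3LYP-D3(BJ)/def2-SVP in the gas phase. This step's reaction energy is better taken from ωB97M-V/def2-TZVP, which on the same geometries gives -39.4 kcal/mol.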